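`C[N:1]([CH:7]=[O:2])[SiH:6](C)C>>C/[N:1]=[CH:7]/[O:2][SiH:6](C)C`

`C[N:1]([C:7](C(F)F)=[O:2])[SiH:6](C)C>>C/[N:1]=[C:7](\C(F)F)[O:2][SiH:6](C)C`

Each of the two reactions drawn here, read from left to right, is a 1,3-shift of a silyl group from nitrogen to oxygen.

One swap separates the two structures: C7 carries a hydrogen in the hydrogen member and a difluoromethyl group in the difluoromethyl member. All the rest of the drawing is shared. Reactants first: the hydrogen member starts from a formamide, the difluoromethyl member from a difluoroacetamide. In both, N1 bears a methyl group, the carbonyl carbon C7 and a dimethylsilyl group, and C7 is double-bonded to O2. Si6 keeps its two methyl groups and its own hydrogen from start to end. Bond changes, the same for both members: Si6-O2 forms and Si6-N1 breaks. As drawn, N1-C7 rises to a double bond and C7-O2 drops to a single bond. Note where the swapped group sits: on C7, an atom that neither gains nor loses a bond to silicon, but is directly bonded to N1 and O2, the two atoms that do. Each product is a silyl imidate: N1 keeps its methyl group and is double-bonded to C7, while C7 holds O2, which now carries the dimethylsilyl group. C7 keeps its hydrogen or its difluoromethyl group.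

The two barriers have one kind of zero: the reactant at its lowest located minimum; which barrier is the lower is said only for gaps over 1.0 kcal/mol; one set of geometries, from the gas phase, serves both media; every barrier below is an electronic energy at B3LYP-D3(BJ)/def2-SVP.

In the gas phase the calculation gives 20.0 kcal/mol for the hydrogen member and 18.4 kcal/mol for the difluoromethyl member: the two lie 1.6 kcal/mol apart, and the difluoromethyl member has the lower barrier.

The barriers in a conductor-like polarizable continuum model of acetonitrile are 19.8 kcal/mol for the hydrogen member and 19.4 kcal/mol for the difluoromethyl member; at 0.4 kcal/mol apart the two are too close to call.

Going from the gas phase to the conductor-like model of acetonitrile, the barrier of the hydrogen member moves by -0.2 kcal/mol, that of the difluoromethyl member by +1.0 kcal/mol; taken as the difluoromethyl member's barrier less the hydrogen member's, the gap is -1.6 kcal/mol in the gas phase and -0.4 kcal/mol in the conductor-like model of acetonitrile, a move of 1.2 kcal/mol.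

Among 244 counted pairs that 171 reactions of the class form, a gap moves by 0.2 kcal/mol in the median where a barrier moves by 0.8 kcal/mol (sizes alone), and by 0.5 kcal/mol or less in eight pairs of ten; 162 of the pairs have a gap that is called in the gas phase: in the conductor-like model of acetonitrile the order is kept in 152 of these, turned round in none and too close to call in 10; the count holds this pair too.

Where a further pair of the class comes in, carry the gap over from the gas phase to the conductor-like model of acetonitrile unchanged and allow 0.5 kcal/mol, which covers eight cases of ten; the barriers themselves move at least twice as far: 0.8 kcal/mol in the median against 0.2 kcal/mol; these numbers are on the change of medium alone, not on how true the continuum model is.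

With 1.2 kcal/mol, the move of this pair's gap lies beyond the 0.5 kcal/mol that eight of ten keep; the difluoromethyl member has the lower barrier in the gas phase; in the conductor-like model of acetonitrile the two are too close to call.

How often such an estimate holds was counted on some computed cases of the class; for further cases it may hold less often.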